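The drawing: `O=[S@:2](C1CCCC1)[O:5][CH2:8][CH:4]=[CH2:9]>>O=[S@@:2](C1CCCC1)([CH2:9][CH:4]=[CH2:8])=[O:5]`.

The forecaster judged the driving force strong the moment it saw the two sides. It reasoned that a sulfinate with a lone pair on sulfur would turn into a sulfone with two sulfur-oxygen double bonds and a new sulfur-carbon bond. It concluded that this change should release a good deal of energy.

The step drawn here, read from left to right, is a [2,3] rearrangement of an allyl sulfinate to an allyl sulfone.

Now I read the atoms myself. O5 links S2 to C8. C8 is bonded to C4, and C4 carries a double bond to C9. S2 also holds the cyclopentyl ring and the other oxygen. C8-O5 breaks. C9-S2 forms. C9-C4 drops to a single bond. C4-C8 rises to a double bond. O5-S2 rises to a double bond. At the transition state the reacting atoms S2, O5, C8, C4 and C9 form a ring of five atoms. I commit to these changes before any number.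

Back to the forecast. The forecaster reasoned that the transition state should be early, given all that released energy. It expected C8-O5 to be stretched but not yet severed at that point. It expected C9-S2 to stay long because sulfur's larger radius and a weak overlap with the pi system should keep the contact open. The forecaster thought the cyclopentyl group should neither raise nor lower the barrier strongly. It reasoned that the unsubstituted allyl group would give the migrating end no extra help. It assumed that freezing the allyl rotation into a cyclic array would cost entropy. The forecaster judged that these points should fix a number for the barrier.

Now the calculation. I ask three things in turn: how long, how far, how high.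

The saddle point carries a single imaginary frequency of 329i cm-1. I begin at the oxygen end. The calculation places C8-O5 at 1.43 Å at the reactant end of the path. Next comes C8-O5 at 2.04 Å at the transition state. The forecast of 2.05 Å for C8-O5 was 0.01 Å too long, which counts as a hit.

I take the sulfur end from the product side. The optimised structure has C9-S2 at 1.84 Å at the product end of the path. Next comes C9-S2 at 2.54 Å at the transition state. The forecast of 2.50 Å for C9-S2 was 0.04 Å too short, which counts as a hit.

How far has each bond come? The charges are IAO charges and the bond orders are of Wiberg's kind, in the IAO basis, at B3LYP-D3(BJ)/def2-SVP. At the saddle I read a bond order of 0.38 for C8-O5 at the transition state and a bond order of 0.22 for C9-S2. C8-O5 has covered 60% of the way to its product bond order. C9-S2 has covered 30% of the way to its product bond order. The two forming and breaking bonds have made 45% of their change in bond order on average. The blind forecast that the transition state would be early does not hold: the transition state is central.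

I want the sequence too. Along the path C8-O5 changes before C9-S2. Of the stretching of the two forming and breaking bonds in the imaginary mode, C8-O5 makes up 85%. I also note a synchronicity of 0.66 at the transition state.

The charges come next, each atom beside itself. For the oxygen I set O5 with a charge of -0.57 e at the reactant end of the path beside O5 with a charge of -0.75 e at the transition state. For the sulfur I set S2 with a charge of 1.20 e at the reactant end of the path beside S2 with a charge of 1.40 e at the transition state.

That leaves the energy. Barriers are counted from the minimum at the reactant end of the path; unless something else is named they are given in free energy (low modes after Grimme, 1 M), in the gas phase, at ωB97M-V/def2-TZVP//B3LYP-D3(BJ)/def2-SVP. The balance of the whole step is a reaction energy of -10.3 kcal/mol in free energy (low modes after Grimme, 1 M) between the minima at the two ends of the path at ωB97M-V/def2-TZVP//B3LYP-D3(BJ)/def2-SVP in the gas phase. Then the height itself. The calculation arrives at a barrier in free energy (low modes after Grimme, 1 M) above the minimum at the reactant end of the path at ωB97M-V/def2-TZVP//B3LYP-D3(BJ)/def2-SVP in the gas phase that comes to 35.2 kcal/mol. The blind forecast of 27.0 kcal/mol for the barrier in free energy (low modes after Grimme, 1 M) above the minimum at the reactant end of the path at ωB97M-V/def2-TZVP//B3LYP-D3(BJ)/def2-SVP in the gas phase was 8.2 kcal/mol too low.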